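The bonds to be made and broken can be read from the labelled reaction `CN1[CH2:4][C:1](c2ccc(F)cc2)=[C:2](C)[CH2:6]1>>Cn1[cH:4][c:1](-c2ccc(F)cc2)[c:2](C)[cH:6]1.[H][H]`. As drawn, from left to right, this step is a loss of dihydrogen from a five-membered ring (a 1,4-elimination across the ring). One bond forms, H4-H6, and two break, C4-H4 and C6-H6. The reactant `C[C:2]1=[C:1](c2ccc(F)cc2)[CH2:4]N(C)[CH2:6]1` is a five-membered ring of four carbons and one nitrogen, and the ring runs from the nitrogen through C4, C1, C2 and C6 back to the nitrogen. The nitrogen carries a methyl group. C4 and C6 are the two methylene carbons of the ring: each is bonded to the nitrogen and each carries two hydrogens. H4 is one of the pair on C4, and H6 is one of the pair on C6. The second hydrogen on each of these carbons stays in place. The one double bond of the ring joins C1 and C2, the two carbons remote from the nitrogen. C1 carries a para-fluorophenyl group and C2 carries a methyl group. C4 is bonded to C1, and C6 is bonded to C2. The two hydrogens that leave therefore stand on different carbons, with the nitrogen between them on one side of the ring and C1 and C2 between them on the other. No bond to the nitrogen or to any substituent is made or broken. Three ring bonds change order: C4-C1 rises to a double bond, C2-C6 rises to a double bond, and C1-C2 drops to a single bond. The product `C[c:2]1[cH:6]n(C)[cH:4][c:1]1-c1ccc(F)cc1` is a pyrrole in which C4 and C6 each bear one hydrogen, and H4 and H6 leave as the separate molecule `[H][H]`. In this class one molecule passes through the saddle point; level, geometries and harmonic frequencies: B3LYP-D3(BJ)/def2-SVP, gas phase; both barriers count from the reactant at its lowest located minimum. Zero-point energy is what a molecule's vibrations keep at absolute zero; a barrier takes in its change from starting point to saddle point. A correction of -4.7 kcal/mol leads from 45.8 kcal/mol in electronic energy to 41.1 kcal/mol with zero-point energy. In the 159 reactions counted for this class the median correction is -4.6 kcal/mol, four in five from -5.1 kcal/mol to -4.5 kcal/mol. A margin of 0.5 kcal/mol around the electronic barrier less 4.6 kcal/mol took in at least four in five of these reactions: keep it for a further reaction. What the median correction gives here, 41.2 kcal/mol, misses the computed 41.1 kcal/mol by 0.1 kcal/mol: inside the margin.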